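Notes on the azide and the alkene, so I can rebuild this later. The azide: `Clc1ccc([N:8]=[N+:6]=[N-:9])cc1`. Its chain of three nitrogens runs N8, N6, N9. N8 is bonded to a benzene ring that carries a chlorine para to N8. N6 is the central nitrogen and carries the formal plus charge as drawn; N9 is the terminal nitrogen, bonded to N6 alone, and carries the formal minus charge. The alkene: `CS(=O)(=O)/[CH:5]=[CH:4]/C`. C5 and C4 are the two carbons of the double bond. C5 holds a hydrogen and the methylsulfonyl group, so the sulfur with its two oxygens stands directly on a reacting atom. C4 holds a hydrogen and a methyl group. The product as drawn: `CS(=O)(=O)[C@H:5]1[N:9]=[N:6][N:8](c2ccc(Cl)cc2)[C@@H:4]1C`. It has a ring of five atoms, and the formal charges are gone. Walking round that ring gives C5, N9, N6, N8, C4 and back to C5.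

The step drawn here, read from left to right, is a 1,3-dipolar cycloaddition of an azide to an alkene.

Reading the labels across, N8 ends up bonded to C4, so the nitrogen with the chlorophenyl ring meets the carbon with the methyl group. N9 ends up bonded to C5, so the terminal nitrogen meets the carbon with the sulfonyl group. Two bonds form: N8-C4 and N9-C5. C4-C5 drops to a single bond, and N8-N6 drops to a single bond. The chlorophenyl ring on N8, the methyl group on C4 and the sulfonyl group on C5 stay attached throughout.

Conventions, set once: the level is B3LYP-D3(BJ)/def2-SVP in the gas phase, the energies are given in electronic energy and a barrier is counted from the complex of the two partners, unless something else is named. For the bonds, bond orders are Wiberg bond orders in the IAO basis.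

The atoms to watch along the path are N8 with C4 and N9 with C5. 24% into the stretch of the path in which the bonds change, the electronic energy at B3LYP-D3(BJ)/def2-SVP in the gas phase stands at 16.4 kcal/mol above the complex of the two partners; N8-C4 is 2.30 Å long (bond order 0.15), N9-C5 is 2.39 Å long (0.14).

Where does the transition state lie? The transition state lies at 44% of the stretch of the path in which the bonds change.

How high is that saddle point? The climb to it comes out as a barrier of 19.7 kcal/mol at B3LYP-D3(BJ)/def2-SVP in the gas phase, in electronic energy, above the complex of the two partners. Beside it stands a barrier of 23.2 kcal/mol at ωB97M-V/def2-TZVP//B3LYP-D3(BJ)/def2-SVP in the gas phase, in electronic energy, above the complex of the two partners.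

How far have the bond changes come at the transition state? Judged by how far the bond changes have come at the transition state, 35% on average (under 40% early, over 60% late), the transition state is early; the per cent of the stretch says where it lies on the way, which is another measure.

The path has a single stage.

Back to N8-C4 and N9-C5, the two new bonds. 96% into the stretch of the path in which the bonds change, the electronic energy at B3LYP-D3(BJ)/def2-SVP in the gas phase stands at 9.7 kcal/mol below the complex of the two partners; N8-C4 is 1.58 Å long (bond order 0.88), N9-C5 is 1.60 Å long (0.92).

Note that the point at 96% of that stretch is not the path's end: its energy stands 8.9 kcal/mol above the minimum at the product end of the path. The step comes with a -18.6 kcal/mol reaction energy at B3LYP-D3(BJ)/def2-SVP in the gas phase, in electronic energy, between the minima at the two ends of the path.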